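`[CH3:8][n:10]1cc(C(OCC)=O)c([n:6][c:4]1-[c:1]1[cH:2]ccc[c:3]1[O:9][CH2:7]C)=O`

Which groups stand beside the moving part, the bond C4-C1, in this molecule? `[CH3:8][n:10]1cc(C(OCC)=O)c([n:6][c:4]1-[c:1]1[cH:2]ccc[c:3]1[O:9][CH2:7]C)=O` Next to the axis, N6 is bare, N10 bears a methyl group, C2 bears a hydrogen and C3 bears an ether oxygen. You will find C4 between N6 and N10 in the pyrimidinone ring, while C1 belongs to the benzene ring that carries the ethoxy group at C3. What happens here is a turn around the bond between two aromatic rings, through the flat form. Which atoms meet on the way? Going through the plane brings N10 past C2 and N6 past C3. Both geometries and energies were produced by OrbMol v2, which is a neural network potential.

The forecaster reasoned from the drawing that the rings began strongly twisted, with the methyl group on N10 beside the bond and the ethoxy oxygen on the other side. The forecaster granted that the electron-rich benzene ring could donate into the electron-poor C4, yet judged that gain too modest to overcome the crowding. In the flat form, the forecaster pictured the methyl group on N10 pressed against H2, the milder of the two arrangements but still a real clash, eased somewhat by splaying at C4 and C1 and by rotation of the methyl group. At bare N6, the forecaster saw little steric cost, only electrostatic repulsion between the lone pairs of N6 and O9. The ethyl group was taken to stay roughly in the benzene plane, pointing away, and to add little. Regained conjugation was then set against part of this cost, and the forecaster committed to a single barrier.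

Now you can set that thinking beside the calculation. How far do the rings turn? At the saddle point the angle between the two ring planes comes to 10°; it is about 65° in the first minimum and about 70° in the second minimum. On the twist at the start the forecaster said 60°, which is about 5° too narrow. Where do the atoms meet on their way through the plane? At the saddle point, where N10 meets C2, H8···H2 is down to 1.95 Å. Where N6 passes C3, N6···O9 closes to 2.52 Å at the saddle. What happens to the framework around the bond? The angle C4-C1-C2 reads 123° at the saddle point, against 119° in the first minimum and 121° in the second minimum. C4-C1 measures 1.50 Å at the transition state, against 1.49 Å in the first minimum and 1.49 Å in the second minimum. The potential was built to copy ωB97M-V in def2-TZVPD. And the ethoxy group? C3-O9 turns as well on the way. The zero is the starting minimum, in gas-phase electronic energy, where nothing else is named. The path takes a climb of 16.9 kcal/mol in electronic energy to the saddle point and carries a free energy barrier of 18.4 kcal/mol at 298 K (low modes treated after Grimme). A single starting conformer stands behind the barrier. What became of the forecaster's figure? The guess for the barrier in electronic energy, 8.5 kcal/mol, proved 8.4 kcal/mol too low. Do the two ends of the path differ? The end lies at 0.8 kcal/mol in electronic energy against the start, which counts as level. In free energy at 298 K, end minus start is 0.5 kcal/mol. Only this passage was computed, not the one that brings N10 past C3.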